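`CO[C:7]1=[C:5](COC(C)=O)[CH2:3][S:8](=O)(=O)[CH2:2]1`

Which bonds have to be made and broken among C2, C3, C5, C7 and S8 in `CO[C:7]1=[C:5](COC(C)=O)[CH2:3][S:8](=O)(=O)[CH2:2]1>>CO[C:7]([C:5](COC(C)=O)=[CH2:3])=[CH2:2].O=[S:8]=O`?

As drawn, from left to right, this step is a cheletropic loss of sulfur dioxide from a 3-sulfolene to a diene.

Two bonds break: C3-S8 and C2-S8, the two links from the one sulfur atom to carbon. The remaining changes lie along the chain C3, C5, C7, C2, whose atoms are already joined in the reactant. C3-C5 rises to a double bond, C7-C2 rises to a double bond, and C5-C7 drops to a single bond.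

What is the reactant? `CO[C:7]1=[C:5](COC(C)=O)[CH2:3][S:8](=O)(=O)[CH2:2]1` is a five-membered ring of four carbons and one sulfur, running C7, C5, C3, S8, C2 and back to C7. Its one carbon-carbon double bond lies between C5 and C7. S8 bears two oxo oxygens and stands between two methylene carbons, C2 and C3.

What else do the reacting atoms carry? C7 bears a methoxy group, bonded through its oxygen. C5 bears a methylene arm that ends in an acetate ester, with the arm's carbon bonded to the ester oxygen. C2 and C3 carry two hydrogens each. C2 is attached to the methoxy-bearing carbon and C3 to the carbon with the ester arm, so the two carbon-sulfur bonds are distinct as drawn.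

What is new on the product side? The ring is gone. In the open-chain diene `[CH2:3]=[C:5](COC(C)=O)[C:7](=[CH2:2])OC`, C2 and C3 are terminal methylene carbons, doubly bonded to C7 and C5, and those two inner carbons are joined by a single bond. S8 leaves with its two oxygens as `O=S=O`.

Electronic energies in the gas phase, barriers from the reactant at its lowest located minimum; both levels on geometries from B3LYP-D3(BJ)/def2-SVP.

Between M06-2X/def2-TZVP and ωB97M-V/def2-TZVP this step's barrier moves by +1.8 kcal/mol: from 27.8 kcal/mol to 29.6 kcal/mol.

Over 477 steps of the class, computed alike, that change has a median of +2.1 kcal/mol; its middle eight tenths run from +1.7 kcal/mol to +2.7 kcal/mol: this step lies inside that span.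

The barrier at M06-2X/def2-TZVP with the class's median added came within 0.6 kcal/mol of the barrier at ωB97M-V/def2-TZVP in eight of ten or more of these steps: allow for as much on a next step of the class.

Tried on this step: 29.9 kcal/mol expected, 29.6 kcal/mol found at ωB97M-V/def2-TZVP: off by 0.3 kcal/mol, inside the allowance.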